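The ring of atoms in which the bonds change holds six atoms at the transition state, and the reaction as drawn carries a label on each of them: `C=C[C:6]([CH:3]=[CH2:4])=[O:2].C1C[CH:8]=[CH:9]O1>>C=C[C:6]1=[CH:3][CH2:4][C@H:9]2OCC[C@H:8]2[O:2]1`. Four of the six belong to the ketone `C=C[C:6](=[O:2])[CH:3]=[CH2:4]`: O2, C6, C3 and C4. The other two, C8 and C9, belong to the dihydrofuran `C1=COCC1`.

Start with the ketone, as I would with any drawing on my desk. It has two vinyl groups on its carbonyl carbon C6. One of them, C3 and C4, takes part in the step. The other stays as it is and still stands on C6 in the product. Read along the chain: O2 is double-bonded to C6, C6 is single-bonded to C3, and C3 is double-bonded to C4. That makes four atoms in a row with two double bonds, and the open ends are O2 and C4.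

In the dihydrofuran, C8 and C9 are the two carbons of its one double bond. C9 carries the ring oxygen, and C8 carries a ring methylene group.

Which end meets which? The product tells us: `C=C[C:6]1=[CH:3][CH2:4][C@H:9]2OCC[C@H:8]2[O:2]1`. In it C4 is bonded to C9, and O2 is bonded to C8. So the ketone's oxygen ends up on the carbon that carries the methylene group, and the end of the vinyl group ends up on the carbon beside the ring oxygen.

C4-C9 forms. O2-C8 forms. C3-C6 rises to a double bond. C4-C3 drops to a single bond, C6-O2 drops to a single bond, and C9-C8 drops to a single bond. The new six-membered ring of the product holds O2, C6, C3, C4, C9 and C8, and it shares one edge with the old five-membered ring. The transition state of this step is endo.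

No structure was relaxed in a solvent: each number there rests on single points at the gas-phase geometries and is set against the gas phase; energies are electronic, at B3LYP-D3(BJ)/def2-SVP, the barrier counted from the complex of the two partners; 0.5 kcal/mol or less counts as about the same.

For this step the calculation gives a barrier of 24.6 kcal/mol in the gas phase.

The conductor-like model lowers the barrier by 0.3 kcal/mol in acetonitrile and lowers it by 0.1 kcal/mol in toluene: both count as about the same as in the gas phase.

SMD lowers the barrier by 0.6 kcal/mol in acetonitrile and lowers it by 0.3 kcal/mol in toluene: the second counts as about the same as in the gas phase.

Which of the two continuum models is used, the conductor-like one or SMD, moves the barrier by no more than 0.5 kcal/mol for either solvent.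

Charges are IAO charges.

The labelled atoms are O2, C6, C3 and C4 of the ketone and C8 and C9 of the dihydrofuran, and at them C4-C9 forms, O2-C8 forms, C3-C6 rises to a double bond, C4-C3 drops to a single bond, C6-O2 drops to a single bond and C9-C8 drops to a single bond.

At the transition state the labelled atoms bear 0.24 e less charge, signs aside, than at the reactant end of the path.

Take the 7,221 steps computed alike whose labelled atoms bear over 0.10 e less charge, signs aside, at the transition state: in every 100 of them acetonitrile in the conductor-like model lowers the barrier in 31, leaves it about the same in 37 and raises it in 32; this step is among the 37 with about the same barrier; in SMD acetonitrile lowers this step's barrier.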